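`C[C:8](C)=[CH2:7].N[NH:3][CH:5]=[C:1]=[O:2]`

Three bonds have to be made here, N3-C1, C8-C5 and C5-C7, and one has to be broken, C5-N3. Look at the two partners. In `[CH2:7]=[C:8](C)C` a double bond joins C8, which carries two methyl groups, to the methylene end C7. In `N[NH:3][CH:5]=[C:1]=[O:2]` the carbon C5 carries N3, which in turn carries a second nitrogen, and C5 is double bonded to C1, which is double bonded to O2. Now look at the product, `C[C:8]1(C)[CH2:7][CH:5]1[C:1](=[O:2])[NH:3]N`. C5, C7 and C8 make a three-membered ring. C5 still holds C1, and N3 now sits on C1, which gives an amide-type carbonyl group with the second nitrogen still on N3. C5-C1 drops to a single bond, and C8-C7 drops to a single bond. All of that is one step on the drawing, and anyone planning around it has two plain questions. How high is the pass that takes these two molecules to the cyclopropane? And how far does the figure I quote depend on the level named beside it?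

The saddle point and the minima on both sides were optimised at B3LYP-D3(BJ)/def2-SVP, and each other level here is a single point on those geometries. Energies are given in electronic energy at B3LYP-D3(BJ)/def2-SVP in the gas phase, unless something else is named, and a barrier is counted from the separated molecules. For the step as drawn, the calculation gives a barrier in electronic energy above the separated molecules at B3LYP-D3(BJ)/def2-SVP in the gas phase that comes to 40.3 kcal/mol. A single point on the same structures then yields a barrier in electronic energy above the separated molecules at B3LYP/def2-SVP//B3LYP-D3(BJ)/def2-SVP in the gas phase that comes to 46.2 kcal/mol. Set against B3LYP-D3(BJ)/def2-SVP, B3LYP/def2-SVP//B3LYP-D3(BJ)/def2-SVP raises the barrier, counted from the separated molecules, by 6.0 kcal/mol, both in electronic energy in the gas phase. Two further levels remain, and they share one basis set. The first of these two returns a barrier in electronic energy above the separated molecules at M06-2X/def2-TZVP//B3LYP-D3(BJ)/def2-SVP in the gas phase that comes to 45.3 kcal/mol. Set against B3LYP-D3(BJ)/def2-SVP, M06-2X/def2-TZVP//B3LYP-D3(BJ)/def2-SVP raises the barrier, counted from the separated molecules, by 5.0 kcal/mol, both in electronic energy in the gas phase. The second of them comes out with a barrier in electronic energy above the separated molecules at ωB97M-V/def2-TZVP//B3LYP-D3(BJ)/def2-SVP in the gas phase that comes to 43.6 kcal/mol. Set against B3LYP-D3(BJ)/def2-SVP, ωB97M-V/def2-TZVP//B3LYP-D3(BJ)/def2-SVP raises the barrier, counted from the separated molecules, by 3.3 kcal/mol, both in electronic energy in the gas phase.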